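Let us begin with what the board already tells us. In `CC(=O)[CH:2]=[N+:4]=[N-:7]` the acetyl group sits directly on C2, the carbon end of the chain C2, N4, N7, and C2 also carries one hydrogen. N4 stands in the middle with the formal positive charge, and N7 at the far end has the formal negative charge and bears no group at all. In `c1ccc([C:8]#[CH:5])nc1` the triple bond runs between C8 and C5. C8 bears the pyridine ring, attached through the ring carbon next to the ring nitrogen, and C5 bears only a hydrogen.

So each molecule brings one reacting end with a group on it and one end without, and two ways of joining them lie open. The first way is drawn as `CC(=O)[CH:2]=[N+:4]=[N-:7].c1ccc([C:8]#[CH:5])nc1>>CC(=O)[C@H:2]1[N:4]=[N:7][CH:5]=[C:8]1c1ccccn1`. Here C2-C8 forms and N7-C5 forms. The acetyl-bearing C2 and the ring-bearing C8 end up bonded to each other, and we call this the substituted carbon at carbon path. The second way is drawn as `CC(=O)[CH:2]=[N+:4]=[N-:7].c1ccc([C:8]#[CH:5])nc1>>CC(=O)[C@H:2]1[N:4]=[N:7][C:8](c2ccccn2)=[CH:5]1`. Here C2-C5 forms and N7-C8 forms. Now C8 sits beside N7, C5 with its hydrogen sits beside C2, and we call this the substituted carbon at nitrogen path. On both paths C2-N4 drops to a single bond and the carbon-carbon triple bond drops to a double bond. Each product is a ring of five atoms, with N4 and N7 doubly bonded to each other.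

Which end goes where? Before any number, we can walk through what a forecaster reasoned from the structures alone. The forecaster reasoned that C2 would remain the nucleophilic end of the dipole in spite of the acetyl group. It thought that the acceptor orbital of the alkyne would have its larger lobe on C5. The forecaster argued that large lobe should meet large lobe, with C2 joining C5 and N7 joining C8. It reasoned that joining C2 to C8 would also bring the two groups too close to each other. The forecaster expected that the substituted carbon at nitrogen path would have the lower barrier.

What follows is electronic energy at ωB97M-V/def2-TZVP on geometries from B3LYP-D3(BJ)/def2-SVP in the gas phase, with each barrier counted from the separated molecules, wherever nothing else is named. As for the two barriers, the blind forecast that the substituted carbon at nitrogen path would have the lower barrier does not hold: the barrier in electronic energy above the separated molecules at ωB97M-V/def2-TZVP//B3LYP-D3(BJ)/def2-SVP in the gas phase on the substituted carbon at carbon path, 16.6 kcal/mol, and that on the substituted carbon at nitrogen path, 16.5 kcal/mol, are about the same. We put the gap itself on the board: the barrier in electronic energy above the separated molecules at ωB97M-V/def2-TZVP//B3LYP-D3(BJ)/def2-SVP in the gas phase of the substituted carbon at nitrogen path and that of the substituted carbon at carbon path lie 0.1 kcal/mol apart, which counts as about the same. For the verdict on this pair, the substituted carbon at nitrogen path and the substituted carbon at carbon path lie too close to name a winner.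

What do the two transition states look like? In both, the reacting atoms form a ring of five atoms. Both are s-trans: the oxygen of the carbonyl group stands on the side of its bond to C2 away from the double bond C2-N4.

Before we ask about the new bonds, one note on the measure: the bond orders are of Wiberg's kind, in the IAO basis, at B3LYP-D3(BJ)/def2-SVP. We take the new bonds one path at a time. C2-C8 stands at 29% of its change in bond order at the transition state of the substituted carbon at carbon path, and N7-C5 stands at 27% of its change in bond order. Turning to the other pair of new bonds, C2-C5 stands at 36% of its change in bond order at the transition state of the substituted carbon at nitrogen path, and N7-C8 stands at 22% of its change in bond order. Set side by side on the board, the mean share of their change in bond order that the two forming bonds have made at the transition state of the substituted carbon at carbon path, 28%, and that at the transition state of the substituted carbon at nitrogen path, 29%, are about the same. On position along the path, the transition state is early in both paths.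

How evenly do the two forming bonds of each path share the work? The synchronicity at the transition state of the substituted carbon at carbon path, 0.96, is larger than that at the transition state of the substituted carbon at nitrogen path, 0.75.

At the end of the two paths stand `CC(=O)[C@H]1N=NC=C1c1ccccn1` and `CC(=O)[C@@H]1C=C(c2ccccn2)N=N1`, and the reaction energy in electronic energy between the separate, relaxed molecules of the two sides at ωB97M-V/def2-TZVP//B3LYP-D3(BJ)/def2-SVP in the gas phase on the substituted carbon at carbon path, -52.5 kcal/mol, and that on the substituted carbon at nitrogen path, -53.0 kcal/mol, are about the same. We close the board with a second pair of barriers, where the barrier in electronic energy above the separated molecules at B3LYP-D3(BJ)/def2-SVP in the gas phase on the substituted carbon at carbon path, 12.4 kcal/mol, and that on the substituted carbon at nitrogen path, 12.8 kcal/mol, are about the same.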